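`COC(=O)[C:5]1=[CH:6][C@H:2]2[C@H](C)[C@@H](C(F)(F)F)[C@@H:9]1[O:1][C:3]2=O`

You have two bonds to break here, C2-C3 and C9-O1, and you can find both in the reaction as drawn: `COC(=O)[C:5]1=[CH:6][C@H:2]2[C@H](C)[C@@H](C(F)(F)F)[C@@H:9]1[O:1][C:3]2=O>>COC(=O)[C:5]1=[CH:9][C@H](C(F)(F)F)[C@@H](C)[CH:2]=[CH:6]1.O=[C:3]=[O:1]`.

As drawn, from left to right, this step is a retro-Diels-Alder loss of carbon dioxide from the bicyclic adduct of a 2-pyrone and an alkene.

Is any new bond made between atoms that were apart? No: C2-C3 and C9-O1 break, and every other change happens between atoms that are already joined. Now take the reactant. What does it look like? C2 and C9 are its bridgeheads, and three bridges of two atoms each run between them. One bridge is C6 and C5, joined by a double bond. The second is C3 and O1, where C3 carries a carbonyl oxygen and is joined to C2, while O1 is joined to C9. The third is a pair of saturated carbons: the one on C2 bears a methyl group, the one on C9 a trifluoromethyl group. What sits on the reacting atoms? C2, C6 and C9 each carry one hydrogen, and C5 carries the methyl ester group. And what do the two broken bonds leave behind? O1-C3 rises to a double bond, and O1, C3 and the carbonyl oxygen leave as carbon dioxide. In the other product, C2-C6 rises to a double bond, C5-C9 rises to a double bond, and C6-C5 drops to a single bond. Its ring has six carbons.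

Each barrier stands above the reactant at its lowest located minimum; every barrier here is an electronic energy at B3LYP-D3(BJ)/def2-SVP; no structure was relaxed in a solvent model: each such model acts on the gas-phase geometries as they are.

This step has a barrier of 33.0 kcal/mol in a conductor-like polarizable continuum model of acetonitrile and one of 33.2 kcal/mol in the SMD (solvation model based on density) continuum model of acetonitrile, a shift of +0.2 kcal/mol with the change of model.

In the class as counted, 400 steps, this change of model moves the barrier by +0.3 kcal/mol in the median; +0.1 kcal/mol to +0.4 kcal/mol covers eight of ten steps; this step belongs to those counted and lies within that span.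

Turning to a further step of this class, the class's rule gives that step's barrier in the SMD model of acetonitrile as the one in the conductor-like model of acetonitrile plus 0.3 kcal/mol; the margin that goes with the estimate is 0.2 kcal/mol, the farthest that the span runs from its median; the margin tells how well the one model's barrier can stand in for the other's, nothing on either model's accuracy; at 0.2 kcal/mol the margin is over half of the median's 0.3 kcal/mol: the rule says which way the barrier shifts rather than how far.

This step's barrier by the rule is 33.0 kcal/mol plus 0.3 kcal/mol, which is 33.3 kcal/mol; computed in the SMD model of acetonitrile, the barrier is 33.2 kcal/mol; the gap, 0.1 kcal/mol, lies inside the margin; with nothing added the gap would be 0.2 kcal/mol.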